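The step as drawn carries an ethyl group on one reacting atom and a trifluoromethyl group on each of two others: `CC[C@:5]12O[C@H:7]([CH:9]=[CH:6]1)[C:4](C(F)(F)F)=[C:1]2C(F)(F)F>>CC[c:5]1o[cH:7][c:4](C(F)(F)F)[c:1]1C(F)(F)F.[CH:6]#[CH:9]`. As drawn, from left to right, this step is a retro-Diels-Alder loss of an alkyne from a 7-oxanorbornadiene to a furan.

The reactant is a bicycle with two bridgehead carbons, C5 and C7. C5 bears the ethyl group and C7 bears a hydrogen. Three bridges join these two carbons. One bridge is a single oxygen atom. Another is the pair C1 and C4, joined by a double bond, with C1 attached to C5 and C4 attached to C7; each of the pair bears a trifluoromethyl group. The remaining bridge is the pair C6 and C9, also joined by a double bond, with C6 attached to C5 and C9 attached to C7; each of this pair bears one hydrogen.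

Two bonds break: C5-C6 and C7-C9. They are the two single bonds that tie the hydrogen-bearing bridge to the bridgeheads. No bond forms between atoms that are not already bonded, and one molecule gives two. The other changes are changes of bond order. C1-C4 drops to a single bond. C5-C1 rises to a double bond, and C4-C7 rises to a double bond. C9-C6 rises to a triple bond. Each bridgehead goes from four bonded neighbours to three, and each of C6 and C9 goes from three to two.

What is new on the right is the furan ring, closed through the oxygen, with the ethyl group on C5, a hydrogen on C7 and a trifluoromethyl group on each of C1 and C4, and beside it acetylene, with one hydrogen on each of C6 and C9.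

Counted from the reactant at its lowest located minimum; in this class one molecule passes through the saddle point; all at B3LYP-D3(BJ)/def2-SVP, geometries and harmonic frequencies too, as an ideal gas at 298.15 K and 1 atm. From electronic to Gibbs free energy a barrier adds three changes: zero-point energy, thermal enthalpy, and entropy times minus the temperature. This reaction's barrier: 35.2 kcal/mol in electronic energy, 31.1 kcal/mol in free energy; the correction is -4.1 kcal/mol. One molecule keeps its translation and nearly all its rotation: the entropy term alone comes to -1.6 kcal/mol. Over 196 counted reactions of the class: a median of -3.8 kcal/mol, -4.4 kcal/mol to -3.0 kcal/mol for four in five; here it lies inside that range. Taking 3.8 kcal/mol off the electronic barrier of each of these reactions gave the one in free energy to within 0.8 kcal/mol in at least four cases in five: the margin to keep. 35.2 kcal/mol less 3.8 kcal/mol leaves 31.4 kcal/mol; computed: 31.1 kcal/mol; the gap, 0.3 kcal/mol, lies inside the margin.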